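`O=[C:1]1[CH2:2][CH2:6][C@H:4]1F`

A fluorine atom sits on C4 and a carbonyl oxygen on C1, two neighbouring ring carbons of the reactant in `O=[C:1]1[CH2:2][CH2:6][C@H:4]1F>>O=[C:1]=[CH:4]F.[CH2:2]=[CH2:6]`. C2 and C6 are methylene carbons and bear hydrogen alone; C2 is bonded to C1, and C6 is bonded to C4. C4 also carries one hydrogen and is the stereocentre drawn in `O=C1CC[C@H]1F`. The step drawn here, read from left to right, is a [2+2] cycloreversion of a cyclobutanone to a ketene and an alkene.

Read around the ring, the reactant runs C1, C2, C6, C4 and back to C1, a four-membered ring with the ketone carbon as one of its members. Two of the four ring bonds break: C4-C6 and C2-C1. These two stand opposite each other in the ring and share no atom. Each joins a methylene carbon to a carbon that bears a heteroatom: C6 to the fluorine-bearing C4, and C2 to the carbonyl carbon C1. The other two ring bonds remain as connections and change in order. C4-C1 rises to a double bond, and C6-C2 rises to a double bond. The ring comes apart at the two breaking bonds and gives two molecules. One is the ketene `O=[C:1]=[CH:4]F`, which holds C1, C4, the oxygen, the fluorine and the hydrogen of C4. In it C1 keeps its double bond to oxygen and bears another double bond, to C4, and has two neighbours. C4 has three neighbours in the ketene: C1, the fluorine and the hydrogen. The other molecule is ethene `[CH2:2]=[CH2:6]`, made of C2 and C6 with their four hydrogens, and it bears no substituent. The fluorine stays on C4 and the oxygen stays on C1 throughout, and neither of these two bonds stands among the bonds that change. Every atom of the reactant ends up in one of the two products.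

A bond's progress is the share made of its change in Wiberg bond order from end to end of the path; the energies, electronic, in the gas phase, at B3LYP-D3(BJ)/def2-SVP, count from the minimum at the reactant end of the path. 53.4 kcal/mol is the barrier, +39.3 kcal/mol the reaction energy. The saddle point has C4-C6 at 2.60 Å (bond order 0.26) and C2-C1 at 1.72 Å (bond order 0.62). At the saddle point the two breaking bonds have come 54% of their way on the mean; its class, 32 steps computed alike, has a median of 52%, with eight of ten from 49% to 56%: this step lies inside that span. Cut in two at their median reaction energy, +22.7 kcal/mol, these steps part so: the less uphill half has its saddle points at a median of 51%, the other half at 52%: in this class the two halves do not part clearly; this step is of the more uphill half. Its class beside two others computed alike, in the order of their median reaction energies; each gives that median and the median of how far the bonds have come at the saddle points: a 1,3-dipolar cycloaddition of a nitrile oxide to an alkene, 1,461 steps: -34.6 kcal/mol, 26%; a 1,3-dipolar cycloaddition of a diazo compound to an alkene, 657 steps: -23.3 kcal/mol, 34%; this step's class, 32 steps: +22.7 kcal/mol, 52%. Of every 100 steps of this step's class 97 have the bond in C4-C6's place further along at the saddle point, 0 the one in C2-C1's place, and in 3 the two are level or no call can be made; in this step C4-C6 is the further along. At the more reliable ωB97M-V/def2-TZVP the median reaction energy for the 1,3-dipolar cycloaddition of a nitrile oxide to an alkene would be about -45 kcal/mol in place of -34.6 kcal/mol. At ωB97M-V/def2-TZVP the median reaction energy for the 1,3-dipolar cycloaddition of a diazo compound to an alkene would be about -31 kcal/mol in place of -23.3 kcal/mol.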